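`F[C:3]([CH:9]=[CH2:4])=[CH2:2].O=C1CC[CH:5]=[C:1]1Br`

Two new bonds have to be made, C4-C1 and C2-C5, and no bond is cut outright. The diene `F[C:3]([CH:9]=[CH2:4])=[CH2:2]` offers its two methylene ends, C4 and C2. The bromo enone `O=C1CC[CH:5]=[C:1]1Br` offers its ring double bond, with the bromine on C1 and a hydrogen on C5. In the diene, C4-C9 drops to a single bond and C3-C2 drops to a single bond, while C9-C3 rises to a double bond. In the enone, C1-C5 drops to a single bond. The product is `O=C1CC[C@H]2CC(F)=CC[C@@]12Br`. At the saddle point the reacting atoms form a ring of six atoms, and the approach is endo.

How high is the climb to that saddle point? And which number is meant when someone quotes it, given that one saddle point can be described in several kinds of energy?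

A convention comes before any value: the level is ωB97M-V/def2-TZVP//B3LYP-D3(BJ)/def2-SVP in the gas phase and the energies are given in electronic energy, unless something else is named; a barrier is counted from the separated molecules. On that footing the computed result is a 19.6 kcal/mol barrier in electronic energy above the separated molecules at ωB97M-V/def2-TZVP//B3LYP-D3(BJ)/def2-SVP in the gas phase.

What does the vibrational ground level do to this? Here going from electronic energy to electronic energy with zero-point energy at B3LYP-D3(BJ)/def2-SVP in the gas phase raises the barrier, counted from the separated molecules, by 1.7 kcal/mol, and the outcome is a 21.3 kcal/mol barrier in electronic energy with zero-point energy above the separated molecules at ωB97M-V/def2-TZVP//B3LYP-D3(BJ)/def2-SVP in the gas phase.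

The enthalpy of activation is the heat content of the transition state minus that of the starting molecules, thermal energy included. For this pair, going from electronic energy to enthalpy at B3LYP-D3(BJ)/def2-SVP in the gas phase moves the barrier, counted from the separated molecules, by 1.0 kcal/mol, which counts as about the same. The calculation puts it at a 20.6 kcal/mol barrier in enthalpy above the separated molecules at ωB97M-V/def2-TZVP//B3LYP-D3(BJ)/def2-SVP in the gas phase.

What happens on the way to free energy? In this case going from electronic energy to free energy (harmonic, 1 atm) at B3LYP-D3(BJ)/def2-SVP in the gas phase raises the barrier, counted from the separated molecules, by 15.4 kcal/mol, which leaves a 35.0 kcal/mol barrier in free energy (harmonic, 1 atm) above the separated molecules at ωB97M-V/def2-TZVP//B3LYP-D3(BJ)/def2-SVP in the gas phase.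

Does the handling of the soft vibrations matter? With the other treatment one finds a 35.3 kcal/mol barrier in free energy (low modes after Grimme, 1 atm) above the separated molecules at ωB97M-V/def2-TZVP//B3LYP-D3(BJ)/def2-SVP in the gas phase.

Last comes the standard state. With the soft vibrations corrected, the optimised structures yield a 33.4 kcal/mol barrier in free energy (low modes after Grimme, 1 M) above the separated molecules at ωB97M-V/def2-TZVP//B3LYP-D3(BJ)/def2-SVP in the gas phase. With the plain harmonic treatment the same saddle point stands as a 33.1 kcal/mol barrier in free energy (harmonic, 1 M) above the separated molecules at ωB97M-V/def2-TZVP//B3LYP-D3(BJ)/def2-SVP in the gas phase.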